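What could the forecaster see, and what not? It saw the drawn structures, the bonds that change, the level, the medium and the question asked. It saw no energy, no length, no charge and no bond order from the calculation. Drawn with labels, the reaction is `COc1cccc([CH:2]=[N+:8]([O-])[O-])c1.[CH2:9]=[O:3]>>COc1cccc([C@@H:2]([N+:8](=O)[O-])[CH2:9][O-:3])c1`.

As drawn, from left to right, this step is an addition of a nitronate to an aldehyde, the carbon-carbon step of the Henry reaction.

Which atoms are involved? Partner A is `COc1cccc([CH:2]=[N+:8]([O-])[O-])c1`, which bears C2 and N8, and partner B is `[CH2:9]=[O:3]`, which bears O3 and C9. In partner A, C2 carries a hydrogen and the ring, which has a methoxy group in the meta position, and C2 is double-bonded to N8. N8 bears two oxygens, each drawn with a negative charge. In partner B, C9 is double-bonded to O3. As drawn, C2-C9 forms, while C2-N8 and C9-O3 each drop to a single bond and one N8-O bond rises to a double bond. O3 ends the step with the negative charge, on a carbon chain that now runs from C2 through C9.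

What should the structures alone lead one to think? The forecaster reasoned that C2 would act as the nucleophile, its negative charge spread over the two oxygens and into the ring. It reasoned that C9 would be the electrophile, a carbonyl carbon with no alkyl group to donate electron density or block the approach. The forecaster expected a cost at C2, since that carbon would have to pyramidalize and give up part of its delocalization. The forecaster thought this cost should push the transition state later. It reasoned that the reactivity of partner B should pull the other way, letting the bond form at a long distance. The forecaster assumed that the polar continuum should accommodate O3 as it takes up charge. The forecaster judged that the meta methoxy group should have little effect on the barrier. The new bond, it concluded, should be intermediate between a loose encounter and a full bond. The forecaster expected the step to be roughly thermoneutral to mildly downhill, and it concluded that the transition state should stand at the centre of the path.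

How high is the climb? What follows is enthalpy at ωB97M-V/def2-TZVP on geometries from B3LYP-D3(BJ)/ma-def2-SVP (with p functions on hydrogen) in a conductor-like polarizable continuum model of dimethyl sulfoxide wherever nothing else is named, with each barrier counted from the complex of the two partners; the geometries were optimised in that medium too. The step carries a 1.8 kcal/mol reaction energy in enthalpy between the minima at the two ends of the path at ωB97M-V/def2-TZVP//B3LYP-D3(BJ)/ma-def2-SVP (with p functions on hydrogen) in a conductor-like polarizable continuum model of dimethyl sulfoxide. For the climb itself, the calculation gives a barrier in enthalpy above the complex of the two partners at ωB97M-V/def2-TZVP//B3LYP-D3(BJ)/ma-def2-SVP (with p functions on hydrogen) in a conductor-like polarizable continuum model of dimethyl sulfoxide that comes to 6.1 kcal/mol. The blind forecast of 9.0 kcal/mol for the barrier in enthalpy above the complex of the two partners at ωB97M-V/def2-TZVP//B3LYP-D3(BJ)/ma-def2-SVP (with p functions on hydrogen) in a conductor-like polarizable continuum model of dimethyl sulfoxide lies 2.9 kcal/mol over the calculated value.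

What does it take to bring the two partners into the shape of the transition state? The electronic distortion energy of partner A at B3LYP-D3(BJ)/ma-def2-SVP (with p functions on hydrogen) in a conductor-like polarizable continuum model of dimethyl sulfoxide, 8.5 kcal/mol, is smaller than that of partner B, 12.0 kcal/mol. Opposite these two costs stands an electronic interaction energy of -19.8 kcal/mol between the two distorted partners at the transition state at B3LYP-D3(BJ)/ma-def2-SVP (with p functions on hydrogen) in a conductor-like polarizable continuum model of dimethyl sulfoxide.

What length does the new bond have at the summit of the path? The optimised structures have C2-C9 measuring 1.61 Å at the product end of the path and C2-C9 measuring 1.93 Å at the transition state. The forecast of 2.12 Å for C2-C9 is 0.19 Å longer than the calculated value.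

The remaining question concerns the electrons of the reacting atoms. Charges are IAO charges and bond orders are Wiberg bond orders in the IAO basis, at B3LYP-D3(BJ)/ma-def2-SVP (with p functions on hydrogen). How far have the three bonds between labelled atoms come? The calculation finds a bond order of 0.51 for C2-C9 at the transition state, a bond order of 1.10 for C2-N8 and a bond order of 1.46 for C9-O3. C2-C9 has covered 57% of the way to its product bond order. The nucleophilic end of the new bond, C2, has a charge of -0.19 e on C2 at the reactant end of the path and a charge of -0.14 e on C2 at the transition state. The other end, C9, has a charge of 0.15 e on C9 at the reactant end of the path and a charge of 0.08 e on C9 at the transition state. The blind forecast that the transition state would be central holds: the transition state is central.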